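`C=[C:9](/[C:2](O)=[CH:5]\C)[NH:1]C`

N1-C5 and C2-C5 are the bonds at issue in the reaction `C=[C:9](/[C:2](O)=[CH:5]\C)[NH:1]C>>C=[C:9]1[C-:2](O)[C@H:5](C)[N@H+:1]1C`. The steps classed with this one are steps that start from one molecule, taken from a public data set and computed anew; they share one pattern of bonds with it: a carbon-nitrogen bond forms and a carbon-carbon double bond becomes a single bond. The sorting looks at the changing bonds and at which of them share an atom, at nothing beyond in the molecule; the members hold up to 10 non-hydrogen atoms. The reactant is an open-chain molecule with two carbon-carbon double bonds, joined through the single bond C2-C9. One of them is a terminal methylene group on C9; the other links C2 to C5. C9 also carries the secondary amine nitrogen N1, which bears one hydrogen and one methyl group. C2 carries a hydroxy group, and C5 bears one hydrogen and a methyl group. Along the chain, C9 and C2 stand between N1 and C5. In the step, N1 bonds to C5: the new N1-C5 bond closes a ring, and C2-C5 drops to a single bond. The ring is four-membered, with N1, C9, C2 and C5 as its members, and the methylene group stands outside it on C9. N1 now bears a formal positive charge beside its hydrogen and methyl group, and C2 bears a formal negative charge beside its hydroxy group. C5 now has a bond to nitrogen beside its hydrogen and methyl group. The drawing assigns a configuration at N1 and at C5. The geometries come from B3LYP-D3(BJ)/def2-SVP; the barriers, electronic energies in the gas phase, count from the minimum at the reactant end of the path. This step's barrier reads 72.3 kcal/mol at M06-2X/def2-TZVP and 71.4 kcal/mol at ωB97M-V/def2-TZVP, a move by -0.9 kcal/mol. Over 96 steps of the class, computed alike, that change has a median of -1.2 kcal/mol; its middle eight tenths run from -2.0 kcal/mol to 0.0 kcal/mol: this step lies inside that span. Take the barrier at M06-2X/def2-TZVP of a next step computed alike and add the median of its class; the barrier at ωB97M-V/def2-TZVP should lie within 1.2 kcal/mol of that: it held in eight of ten or more of these steps. On this step itself the barrier at M06-2X/def2-TZVP lies 0.9 kcal/mol from the one at ωB97M-V/def2-TZVP; the median added brings it to 71.1 kcal/mol, 0.3 kcal/mol away: within the allowance. This step is itself among the 96 steps counted.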